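What happens to the bonds in `C[N+:4](=[CH2:10])[C-:7](c1ccco1)/[CH:1]=[C:3](/C)[CH3:2]>>C[N:4]([CH3:10])/[C:7](c1ccco1)=[CH:1]\[C:3](C)=[CH2:2]`, and how high is the barrier?

Start with the two bonds drawn as changing: H2-C10 forms and H2-C2 breaks. H2 leaves C2, a methyl carbon on C3, and arrives on C10, the methylene carbon attached to N4. As drawn, from left to right, this step is a [1,6] shift of hydrogen from a methyl group, cis to the dipole on the far carbon of the vinyl group, to the methylene end of a vinyl azomethine ylide, giving an N-methyl-1-aminodiene.

Now follow the chain between those two carbons. C3 carries a second methyl group and is joined to C1, C1 is joined to C7, and C7 is joined to N4. C7 also bears the furan ring. In the drawing, N4 has the plus charge and C7 the minus charge, and the product has neither. Along the chain, C2-C3 rises to a double bond, C3-C1 drops to a single bond, C1-C7 rises to a double bond and N4-C10 drops to a single bond.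

Three questions stand open. Where is the hydrogen at the saddle point? How far has each bond come there? What does the passage cost?

The optimised structure has 1.49 Å for H2-C10 and 1.30 Å for H2-C2 at the transition state. For scale, compare H2-C2 at 1.11 Å at the reactant end of the path and H2-C10 at 1.11 Å at the product end of the path.

By bond order is meant the Wiberg bond order in the IAO basis, by charge the IAO charge, at B3LYP-D3(BJ)/def2-SVP. In those terms, the hydrogen carries an H2-C10 bond order of 0.38 at the transition state and an H2-C2 bond order of 0.55. Along the chain, the calculation has a C1-C7 bond order of 1.32 and an N4-C10 bond order of 1.22.

How do the two bonds to H2 compare? H2-C10 has made 38% of its change in bond order, and H2-C2 has made 40% of its change in bond order. H2-C2 and H2-C10 are about equally far along at the transition state.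

Does the charge on H2 change on the way across? The calculation finds a charge of 0.13 e on H2 at the reactant end of the path, next to a charge of 0.13 e on H2 at the transition state.

Where does this put the saddle point between reactant and product? The saddle point is early, and the path runs in one stage.

Now the cost. Unless something else is named, barriers are counted from the minimum at the reactant end of the path and given in enthalpy, in the gas phase, at ωB97M-V/def2-TZVP//B3LYP-D3(BJ)/def2-SVP. The calculation gives a barrier of 5.1 kcal/mol at ωB97M-V/def2-TZVP//B3LYP-D3(BJ)/def2-SVP in the gas phase, in enthalpy, above the minimum at the reactant end of the path.

Where does the step end? It ends with a reaction energy of -23.2 kcal/mol at ωB97M-V/def2-TZVP//B3LYP-D3(BJ)/def2-SVP in the gas phase, in enthalpy, between the minima at the two ends of the path.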